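`COC(=O)[N-:1][N+:4](C)=[CH2:8].COB(OC)[C:3]#[CH:5]`

Note to self: the bonds to sort out here are C8-C5, N1-C3, C8-N4 and C5-C3, all readable from the drawn reaction: `COC(=O)[N-:1][N+:4](C)=[CH2:8].COB(OC)[C:3]#[CH:5]>>COB(OC)[C:3]1=[CH:5][CH2:8][N:4](C)[N:1]1C(=O)OC`.

As drawn, from left to right, this step is a 1,3-dipolar cycloaddition of an azomethine imine to an alkyne.

Left side, the azomethine imine: `COC(=O)[N-:1][N+:4](C)=[CH2:8]`. Its three-atom chain runs C8, N4, N1. C8 is a methylene end, doubly bonded to N4. N4 carries a methyl group and the formal positive charge. N1 carries the formal negative charge and a methoxycarbonyl group. Also on the left, the alkyne: `COB(OC)[C:3]#[CH:5]`. C5 is the terminal carbon, with one hydrogen on it. C3 is the other alkyne carbon, bonded to boron, and the boron carries two methoxy groups.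

Right side, one neutral molecule: `COB(OC)[C:3]1=[CH:5][CH2:8][N:4](C)[N:1]1C(=O)OC`. It has a five-membered ring made of N1, C3, C5, C8 and N4. Two bonds form. C8-C5 is a new bond between the methylene end and the terminal alkyne carbon. N1-C3 is a new bond between the nitrogen with the methoxycarbonyl group and the carbon with the boron on it. No bond is gone outright from the drawing. C8-N4 drops to a single bond, and N4 and N1 are both drawn with no formal charge in the ring. C5-C3 is drawn triple in the alkyne and double in the product. The boron group sits on C3, a ring carbon of that double bond, and C8 is now the ring's methylene, between C5 and N4.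

Both levels are run on one set of geometries, from B3LYP-D3(BJ)/def2-SVP; the comparison is of electronic energies in the gas phase; by reaction energy is meant the difference between the separate, relaxed molecules of the two sides.

This step's reaction energy reads -65.3 kcal/mol at B3LYP-D3(BJ)/def2-SVP and -63.5 kcal/mol at ωB97M-V/def2-TZVP; that is a shift of +1.8 kcal/mol.

Within the class, over 137 counted steps, the same change of level shifts the reaction energy by +1.7 kcal/mol in the median, by +0.7 kcal/mol to +2.8 kcal/mol in eight of ten; this step is among those counted and lies inside that span.

Given a further step of the class, add 1.7 kcal/mol to its reaction energy at B3LYP-D3(BJ)/def2-SVP to estimate the one at ωB97M-V/def2-TZVP, give or take 1.1 kcal/mol, that span's farthest reach from its median; such a margin covers the move from one level to the other and says nothing of the error left at the second.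

On this step: -65.3 kcal/mol plus 1.7 kcal/mol gives -63.6 kcal/mol, against -63.5 kcal/mol at ωB97M-V/def2-TZVP, 0.1 kcal/mol away, inside the margin.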